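Student: How high is the barrier for taking dihydrogen out of `CC#CCN1CC1`, and what does the saddle point look like?

Let me begin with what a forecaster could see, and what not. It saw the drawn structures, `C1CN1[CH2:8][C:5]#[C:1][CH3:7]>>C1CN1[CH:8]=[C:5]=[C:1]=[CH2:7].[H][H]`, the list of bonds that change, and the kind of calculation to be done. It saw no energy, no length and no bond order.

The drawing itself says this. C7 is the methyl carbon on one side of the triple bond, and C8 is the carbon on the other side, the one that bears the aziridine nitrogen. C7-H7 breaks and C8-H8 breaks, and H7-H8 forms. The carbon chain of the product `C=C=C=CN1CC1` holds three double bonds in a row. The reacting atoms make a ring of six at the saddle point.

Now the reasoning toward the guesses. The forecaster reasoned that nothing would be gained in the count of bonds, and that cumulated double bonds should be weakly stabilised. It therefore expected the product side to lie well above the reactant. The forecaster argued that both carbon-hydrogen bonds would have to be largely broken at a geometry where the new bond between the hydrogens should be only partly made, and it expected a very high barrier from that. With the product side so high, the transition state should look like the product, the forecaster thought: a late one, with both carbon-hydrogen distances expected to be well stretched. On the two ends, the forecaster held that the nitrogen lone pair could stabilise developing positive or radical character at C8. It expected this help to be weaker from a pyramidal aziridine nitrogen than from an open-chain amine. Even so, C8-H8 should be the looser bond and the longer of the two, in the forecaster's view.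

Then the geometry from the calculation. Both bonds to hydrogen have ordinary values on the reactant side: the calculation gives C7-H7 measuring 1.09 Å in the reactant as the data set optimised it and C8-H8 measuring 1.09 Å. At the saddle point it gives lengths of 0.94 Å for H7-H8 and 1.60 Å for C7-H7 and 1.59 Å for C8-H8 at the transition state, with a single imaginary frequency of 1429i cm-1. On the two ends set side by side: C7-H7 at the transition state, 1.60 Å, and C8-H8, 1.59 Å, are about the same.

To ask how far each bond has changed we need a convention: bond orders are Wiberg bond orders in the IAO basis and charges are IAO charges, at B3LYP-D3(BJ)/def2-SVP on the data set's geometries. On the two breaking bonds: the bond order of C7-H7 at the transition state, 0.35, and that of C8-H8, 0.35, are about the same, and C7-H7 and C8-H8 are about equally far along at the transition state. For the three bonds that form or break, on average the three forming and breaking bonds stand at 61% of their change in bond order at the transition state.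

For the energies, energies are given in electronic energy at ωB97X-D3/def2-TZVP in the gas phase, unless something else is named, and a barrier is counted from the reactant as the data set optimised it. The energies at ωB97X-D3/def2-TZVP are those of the data set of Grambow, Pattanaik and Green; the set checked that the motion of the imaginary mode fits the bonds that change and reports no path followed down from the saddle point; bond orders, charges and any energy named at B3LYP-D3(BJ)/def2-SVP are ours, on the data set's geometries. The calculation gives an 87.5 kcal/mol barrier in electronic energy at ωB97X-D3/def2-TZVP in the gas phase (above the reactant as the data set optimised it). For the two sides it gives a reaction energy of 42.9 kcal/mol in electronic energy at ωB97X-D3/def2-TZVP in the gas phase (between the two sides as the data set optimised them). The way back has a 44.6 kcal/mol reverse barrier in electronic energy at ωB97X-D3/def2-TZVP in the gas phase (above the products as the data set optimised them together, as one complex).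

Now the verdicts, item by item. On the height: the blind forecast of 82.0 kcal/mol for the barrier in electronic energy at ωB97X-D3/def2-TZVP in the gas phase (above the reactant as the data set optimised it) came out 5.5 kcal/mol too low. On the methyl end: the blind forecast of 1.48 Å for C7-H7 at the transition state came out 0.12 Å too short, which counts as a hit. On the end next to nitrogen: the forecast of 1.58 Å for C8-H8 came out 0.01 Å too short, which counts as a hit. On the look of the saddle point: the blind forecast that the transition state would be late holds: the transition state is late.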